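`CC[N+:4](=[CH2:5])[O-:3].C1COC(C[C:6]#[CH:9])O1`

We have two bonds to make, C5-C6 and O3-C9, in this reaction: `CC[N+:4](=[CH2:5])[O-:3].C1COC(C[C:6]#[CH:9])O1>>CC[N:4]1[CH2:5][C:6](CC2OCCO2)=[CH:9][O:3]1`. As drawn, from left to right, this step is a 1,3-dipolar cycloaddition of a nitrone to an alkyne.

Let us read the two partners slowly. On the left stands `[CH2:5]=[N+:4]([O-:3])CC`. Its N4 carries an ethyl group and a formal positive charge. N4 is double-bonded to the methylene carbon C5 and singly bonded to O3, and O3 carries the formal negative charge. Beside it stands `[CH:9]#[C:6]CC1OCCO1`, with a triple bond between C6 and C9. C9 is the terminal carbon and bears one hydrogen. C6 bears a methylene group, and that group leads on to a ring with two oxygen atoms.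

Now we join the ends on the board. C5 bonds to C6, O3 bonds to C9, and two molecules become one, with no atom leaving. As drawn, no bond breaks. The drawn product is `CC[N:4]1[CH2:5][C:6](CC2OCCO2)=[CH:9][O:3]1`, and N4, C5, C6, C9 and O3 make up its new five-membered ring. C5-N4 drops to a single bond. C6-C9 is a double bond in this ring, where the alkyne has a triple bond. N4 now carries the ethyl group, C5 and O3, and the drawn product has no formal charges. O3 is bonded to N4 and C9, and C5 is a ring methylene between N4 and C6.

We need our conventions on the board for the whole path. Here is the first: the setting, unless another is named: electronic energy, B3LYP-D3(BJ)/def2-SVP, the gas phase, with a barrier measured from the complex of the two partners. And the second: the bond orders are of Wiberg's kind, in the IAO basis. The path runs in one stage.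

Where does the transition state lie? The transition state is reached at 40% of the stretch of the path in which the bonds change. And how far have the bond changes come at that crest? Judged by how far the bond changes have come at the transition state, 31% on average (under 40% early, over 60% late), the transition state is early; the per cent of the stretch says where it lies on the way, which is another measure. How high is the climb to it? The calculation gives a 15.3 kcal/mol barrier at B3LYP-D3(BJ)/def2-SVP in the gas phase, in electronic energy, above the complex of the two partners. Beside it stands an 18.8 kcal/mol barrier at ωB97M-V/def2-TZVP//B3LYP-D3(BJ)/def2-SVP in the gas phase, in electronic energy, above the complex of the two partners.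

We now turn our eyes to C5 and C6, and to O3 and C9, the atoms of the two new bonds. At 50% of the stretch of the path in which the bonds change, the electronic energy at B3LYP-D3(BJ)/def2-SVP in the gas phase is 13.6 kcal/mol above the complex of the two partners, with C5-C6 at 2.06 Å (bond order 0.49), O3-C9 at 2.02 Å (0.46).

Then we go on along the path, with C5-C6 and O3-C9 still in view. At 97% of that stretch the energy is -32.1 kcal/mol, with C5-C6 at 1.56 Å (bond order 0.95), O3-C9 at 1.49 Å (0.97). At 97% of that stretch the path is not yet at its end: the energy there lies 10.4 kcal/mol above the minimum at the product end of the path. The step as a whole has a reaction energy of -42.5 kcal/mol at B3LYP-D3(BJ)/def2-SVP in the gas phase, in electronic energy, between the minima at the two ends of the path.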